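Consider the groups at the reacting atoms in `Fc1cc(F)cc(-c2cc[n:5]cc2)c1.C[C:7](=[O:2])[O:9][OH:4]>>Fc1cc(F)cc(-c2cc[n+:5]([O-:4])cc2)c1.C[C:7]([OH:2])=[O:9]`. The step drawn here, read from left to right, is an oxidation of a pyridine at nitrogen to its N-oxide by a peracid. On the pyridine, N5 carries no substituent: its two neighbours are ring carbons, each bearing one hydrogen. The ring carbon para to N5 holds a phenyl ring, and that phenyl ring bears two fluorine atoms, each meta to the carbon that joins the two rings. The peracid is peroxyacetic acid. Its terminal peroxide oxygen, O4, is bonded to O9 and to H4. O9 is joined to the carbonyl carbon C7, and C7 also carries a methyl group and the doubly bonded O2. Two bonds form and two break. O4 passes from O9 to N5: N5-O4 forms and O4-O9 breaks. H4 passes from O4 to O2: O4-H4 breaks and H4-O2 forms. In the same step, C7-O2 drops to a single bond and O9-C7 rises to a double bond. O2 is the hydroxyl oxygen of the acetic acid that results, and O9 is its carbonyl oxygen. In the oxidised pyridine, N5 bears a formal positive charge and O4 a formal negative charge, with O4 bonded to N5 alone. The barriers told here are electronic energies, all at B3LYP-D3(BJ)/def2-SVP; a solvent model enters by single points alone, on the geometries optimised in the gas phase; a barrier is counted from the separated molecules. For this step a barrier of 7.7 kcal/mol in a conductor-like polarizable continuum model of acetonitrile stands beside one of 9.0 kcal/mol in the SMD (solvation model based on density) continuum model of acetonitrile: the change of model shifts the barrier by +1.3 kcal/mol. With 55 steps of this class counted, the median shift of the barrier is +1.4 kcal/mol; eight of ten lie between +0.9 kcal/mol and +1.7 kcal/mol; this step, itself counted, lies within that span. When a further step of the class is taken up, the class's rule gives that step's barrier in the SMD model of acetonitrile as the one in the conductor-like model of acetonitrile plus 1.4 kcal/mol, the margin being 0.5 kcal/mol (so far does the span reach from its median); no error of a continuum model is in that margin, only the spread of the shift. For the step at hand, 7.7 kcal/mol plus 1.4 kcal/mol gives 9.1 kcal/mol; computed in the SMD model of acetonitrile, the barrier is 9.0 kcal/mol, so that 0.1 kcal/mol lies between the two, inside the margin; without the 1.4 kcal/mol of the rule the gap is 1.3 kcal/mol.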